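Which bonds have to be made and broken in `[CH:1]#[N+:3][NH-:4].CC[C:8](C1CC1)=[O:6]>>CC[C@:8]1(C2CC2)[NH:4][N:3]=[CH:1][O:6]1`?

The step drawn here, read from left to right, is a 1,3-dipolar cycloaddition of a nitrile imine to a carbonyl group.

Two new bonds are needed. C1-O6 forms between the end carbon of one molecule and the oxygen of the other, and N4-C8 forms between the end nitrogen and the carbonyl carbon. No bond breaks outright. C1-N3 drops from the triple bond drawn to a double bond, and O6-C8 drops to a single bond.

What does the nitrile imine bring to these changes? In `[CH:1]#[N+:3][NH-:4]` three heavy atoms stand in a chain. C1 carries one hydrogen and is triply bonded to N3. N3 carries a formal positive charge and has no hydrogen. N4, at the other end, carries one hydrogen and a formal negative charge. The chain has no other substituent.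

What sits at the carbonyl group? In `CC[C:8](=[O:6])C1CC1`, C8 is doubly bonded to O6 and also bears an ethyl group and a cyclopropyl group, a three-membered carbon ring. O6 has no other bonding partner. Both groups stay on C8 as drawn.

Which atoms take part at the saddle point? There the reacting atoms C1, N3, N4, C8 and O6 form a ring of five atoms.

What is new in the product? The formal charges of the nitrile imine are gone from `CC[C@:8]1(C2CC2)[NH:4][N:3]=[CH:1][O:6]1`, which holds a five-membered ring closed by the new bonds C1-O6 and N4-C8. C8 is now a stereocentre, drawn in one configuration, and bears the ethyl group, the cyclopropyl group, O6 and N4.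

Electronic energies in the gas phase, barriers from the separated molecules; both levels on geometries from B3LYP-D3(BJ)/def2-SVP.

-6.5 kcal/mol: by so much this step's barrier moves from B3LYP/def2-SVP, 15.5 kcal/mol, to B3LYP-D3(BJ)/def2-SVP, 9.0 kcal/mol.

Of its class 39 steps are computed alike: for them that move has a median of -6.7 kcal/mol, and eight of ten lie between -8.2 kcal/mol and -4.3 kcal/mol: this step lies inside that span.

The barrier at B3LYP/def2-SVP with the class's median added came within 2.4 kcal/mol of the barrier at B3LYP-D3(BJ)/def2-SVP in eight of ten or more of these steps: allow for as much on a next step of the class.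

This step's own sum, 8.8 kcal/mol, misses its barrier at B3LYP-D3(BJ)/def2-SVP by 0.2 kcal/mol: within the allowance; taken as it is, the barrier at B3LYP/def2-SVP misses that at B3LYP-D3(BJ)/def2-SVP by 6.5 kcal/mol; this step is one of the 39 steps counted.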